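In `C/[N:2]=[C:7](\N)[O:3][C:1](C)(C)C` the oxygen O3 carries a tert-butyl group through its quaternary carbon C1, which bears three methyl groups. O3 is bonded in turn to C7, and C7 holds an amino group and a double bond to N2. N2 carries a methyl group. The product `C[N:2]([C:7](N)=[O:3])[C:1](C)(C)C` contains the same atoms in another arrangement: the tert-butyl carbon C1 now sits on N2, and C7 is drawn as a carbonyl carbon.

The bookkeeping can be read directly from the two drawings. C1-N2 forms and C1-O3 breaks. C7-O3 rises to a double bond, and C7-N2 drops to a single bond. The tert-butyl group thus passes from oxygen to nitrogen across the carbon that links them. At the saddle point the reacting atoms C1, N2, C7 and O3 form a ring of four atoms.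

The saddle point and the minima on both sides were optimised at B3LYP-D3(BJ)/def2-SVP in the gas phase. All other levels discussed below are single points on those structures. Two questions are open. How high is the barrier for this transfer of the tert-butyl group, and how does the answer depend on the level that is asked? On conventions: energies are given in electronic energy at B3LYP-D3(BJ)/def2-SVP in the gas phase, unless something else is named, and a barrier is counted from the minimum at the reactant end of the path.

At the level of the geometries, the migration has a barrier in electronic energy above the minimum at the reactant end of the path at B3LYP-D3(BJ)/def2-SVP in the gas phase that comes to 50.1 kcal/mol. The same treatment assigns the rearrangement a reaction energy in electronic energy between the minima at the two ends of the path at B3LYP-D3(BJ)/def2-SVP in the gas phase that comes to -15.3 kcal/mol.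

The nearest relative by name is the same functional and basis set with the dispersion term left out. There the step has a barrier in electronic energy above the minimum at the reactant end of the path at B3LYP/def2-SVP//B3LYP-D3(BJ)/def2-SVP in the gas phase that comes to 51.2 kcal/mol. For the part played by that term, at B3LYP-D3(BJ)/def2-SVP, in electronic energy, the D3(BJ) dispersion term lowers the barrier, counted from the minimum at the reactant end of the path, by 1.1 kcal/mol. The accompanying value for the two ends of the path is a reaction energy in electronic energy between the minima at the two ends of the path at B3LYP/def2-SVP//B3LYP-D3(BJ)/def2-SVP in the gas phase that comes to -13.1 kcal/mol.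

Next come the two levels that use the other basis set. With the former of these the calculation finds a barrier in electronic energy above the minimum at the reactant end of the path at M06-2X/def2-TZVP//B3LYP-D3(BJ)/def2-SVP in the gas phase that comes to 57.6 kcal/mol. As a difference, set against B3LYP-D3(BJ)/def2-SVP, M06-2X/def2-TZVP//B3LYP-D3(BJ)/def2-SVP raises the barrier, counted from the minimum at the reactant end of the path, by 7.5 kcal/mol, both in electronic energy in the gas phase. Alongside it stands a reaction energy in electronic energy between the minima at the two ends of the path at M06-2X/def2-TZVP//B3LYP-D3(BJ)/def2-SVP in the gas phase that comes to -13.6 kcal/mol.

The remaining level yields a barrier in electronic energy above the minimum at the reactant end of the path at ωB97M-V/def2-TZVP//B3LYP-D3(BJ)/def2-SVP in the gas phase that comes to 53.7 kcal/mol, and it comes with a reaction energy in electronic energy between the minima at the two ends of the path at ωB97M-V/def2-TZVP//B3LYP-D3(BJ)/def2-SVP in the gas phase that comes to -14.2 kcal/mol. For the barrier of this one saddle point, set against B3LYP-D3(BJ)/def2-SVP, ωB97M-V/def2-TZVP//B3LYP-D3(BJ)/def2-SVP raises the barrier, counted from the minimum at the reactant end of the path, by 3.5 kcal/mol, both in electronic energy in the gas phase.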